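Question: how high is the barrier of the step `C=C[N:7]=[N+:8]=[N-:9].CC(C)C[C:6]#[CH:1]>>C=C[n:7]1[n:8][n:9][c:6](CC(C)C)[cH:1]1`, and how does that number vary with the kind of energy and the starting point of the count?

The vinyl group sits on N7, at one end of the azide, and N8 stands between N7 and the terminal nitrogen N9. On the alkyne, C1 is the terminal carbon and bears hydrogen, while C6 bears the isobutyl group. Two bonds form, N7-C1 and N9-C6. The product `C=Cn1cc(CC(C)C)nn1` holds a five-membered ring of three nitrogens and two carbons. The step drawn here, read from left to right, is a 1,3-dipolar cycloaddition of an azide to an alkyne.

From these structures the forecaster reasoned that neither partner would be activated. The forecaster reasoned that the alkyl branch would leave the frontier orbitals of the alkyne unlowered and the interaction with the azide weak. The vinyl group should help a little by extending conjugation into the azide. The forecaster judged that the cost of bending the azide toward the alkyne would dominate the barrier. For the reaction energy, the forecaster reasoned that two sigma bonds would replace two pi bonds and that an aromatic ring would be gained. It thought the terminal alkyne a high-energy start, and the step should be strongly exothermic.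

The setting, unless another is named: electronic energy, ωB97M-V/def2-TZVP//B3LYP-D3(BJ)/def2-SVP, the gas phase, with a barrier measured from the separated molecules. The calculation places the saddle point at a 20.9 kcal/mol barrier at ωB97M-V/def2-TZVP//B3LYP-D3(BJ)/def2-SVP in the gas phase, in electronic energy, above the separated molecules. The blind forecast of 24.5 kcal/mol for the barrier in electronic energy above the separated molecules at ωB97M-V/def2-TZVP//B3LYP-D3(BJ)/def2-SVP in the gas phase came out 3.6 kcal/mol too high.

Zero-point energy comes next, with a 21.5 kcal/mol barrier at ωB97M-V/def2-TZVP//B3LYP-D3(BJ)/def2-SVP in the gas phase, in electronic energy with zero-point energy, above the separated molecules. Enthalpy then brings a 21.2 kcal/mol barrier at ωB97M-V/def2-TZVP//B3LYP-D3(BJ)/def2-SVP in the gas phase, in enthalpy, above the separated molecules. The step of free energy yields a 32.3 kcal/mol barrier at ωB97M-V/def2-TZVP//B3LYP-D3(BJ)/def2-SVP in the gas phase, in free energy (harmonic, 1 atm), above the separated molecules. The low modes after Grimme bring a 33.9 kcal/mol barrier at ωB97M-V/def2-TZVP//B3LYP-D3(BJ)/def2-SVP in the gas phase, in free energy (low modes after Grimme, 1 atm), above the separated molecules.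

The standard state of a free energy for dissolved molecules says at which concentration each species is counted, by convention a molar one in place of a pressure. The harmonic treatment at this standard state yields a 30.4 kcal/mol barrier at ωB97M-V/def2-TZVP//B3LYP-D3(BJ)/def2-SVP in the gas phase, in free energy (harmonic, 1 M), above the separated molecules. The treatment of low modes after Grimme at this standard state yields a 32.0 kcal/mol barrier at ωB97M-V/def2-TZVP//B3LYP-D3(BJ)/def2-SVP in the gas phase, in free energy (low modes after Grimme, 1 M), above the separated molecules.

All these barriers start from the separated molecules. The complex that the two partners form is the other starting point. The calculation now places the saddle point at a 24.7 kcal/mol barrier at ωB97M-V/def2-TZVP//B3LYP-D3(BJ)/def2-SVP in the gas phase, in electronic energy, above the complex of the two partners. The free energy with Grimme's low modes at the molar standard state comes to a 25.4 kcal/mol barrier at ωB97M-V/def2-TZVP//B3LYP-D3(BJ)/def2-SVP in the gas phase, in free energy (low modes after Grimme, 1 M), above the complex of the two partners.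

The last question is where the step leads. The path shows a reaction energy of -67.3 kcal/mol at ωB97M-V/def2-TZVP//B3LYP-D3(BJ)/def2-SVP in the gas phase, in electronic energy, between the minima at the two ends of the path. The geometry method shows a reaction energy of -65.8 kcal/mol at B3LYP-D3(BJ)/def2-SVP in the gas phase, in electronic energy, between the minima at the two ends of the path. The separated species show a reaction energy of -72.3 kcal/mol at ωB97M-V/def2-TZVP//B3LYP-D3(BJ)/def2-SVP in the gas phase, in electronic energy, between the separate, relaxed molecules of the two sides. The blind forecast of -61.0 kcal/mol for the reaction energy in electronic energy between the separate, relaxed molecules of the two sides at ωB97M-V/def2-TZVP//B3LYP-D3(BJ)/def2-SVP in the gas phase came out 11.3 kcal/mol too high.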